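Take the reaction as drawn, `C/[N:2]=[C:6](\c1ccc(Br)cc1)[O:1][c:5]1ccccc1>>C[N:2]([C:6](c1ccc(Br)cc1)=[O:1])[c:5]1ccccc1`: a methyl group sits on N2, a para-bromophenyl ring sits on C6, and an unsubstituted phenyl ring sits on O1, joined to it through the ring carbon C5. As drawn, from left to right, this step is a Chapman rearrangement.

The starting molecule, `C/[N:2]=[C:6](/[O:1][c:5]1ccccc1)c1ccc(Br)cc1`, is an aryl imidate. Its central carbon, C6, carries three things: the para-bromophenyl ring, a double bond to N2 and a single bond to O1. N2 bears the methyl group and has no further substituent. O1 stands as a bridge between C6 and C5, joining the central carbon to the phenyl ring. The bromine sits on the other ring, at the position opposite that ring's bond to C6, and it is attached to none of the reacting atoms.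

The four reacting atoms are C5, O1, C6 and N2. The phenyl group changes its point of attachment from oxygen to nitrogen: C5-O1 breaks and C5-N2 forms. In the same step, C6-N2 drops to a single bond and O1-C6 rises to a double bond. No atom is gained or lost, so reactant and product are isomers. The methyl group, the bromine and both aromatic rings stand unchanged on the two sides of the arrow.

The product, `C[N:2]([C:6](=[O:1])c1ccc(Br)cc1)[c:5]1ccccc1`, is a tertiary amide: N2 now bears the phenyl ring as a new substituent, and O1 is a carbonyl oxygen on C6.

Both barriers are electronic energies in the gas phase, counted from the reactant at its lowest located minimum, on geometries from B3LYP-D3(BJ)/def2-SVP. At B3LYP/def2-SVP this step's barrier is 39.5 kcal/mol, at B3LYP-D3(BJ)/def2-SVP 39.7 kcal/mol: a move by +0.2 kcal/mol. Eight of ten of the 102 steps of its class computed alike show a move between -1.2 kcal/mol and +0.2 kcal/mol, with a median of -0.3 kcal/mol: this step lies at the upper edge of that span. The class's median move, -0.3 kcal/mol, is small: what counts on a next step of this class computed alike is the allowance: the barrier at B3LYP/def2-SVP with the median added came within 0.9 kcal/mol of the barrier at B3LYP-D3(BJ)/def2-SVP in eight of ten or more of these steps. On this step itself 39.5 kcal/mol with the median added gives 39.2 kcal/mol, 0.5 kcal/mol from the 39.7 kcal/mol at B3LYP-D3(BJ)/def2-SVP: within that allowance.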